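The diene `[CH2:2]=[CH:8]/[CH:7]=[CH:9]/F` carries a fluorine on its terminal carbon C9, while its other end, C2, is an unsubstituted methylene. In the quinone `O=C1C=CC(=O)[C:4](Cl)=[CH:3]1` the reacting double bond C4-C3 lies between two carbonyl groups; C4 bears a chlorine and C3 a hydrogen. The second ring double bond of the quinone is unchanged in the product `O=C1C=CC(=O)[C@:4]2(Cl)[CH2:2][CH:8]=[CH:7][C@@H:9](F)[C@H:3]12`. As drawn, two bonds form, C2-C4 and C9-C3. C2-C8, C7-C9 and C4-C3 each drop to a single bond, and C8-C7 rises to a double bond. The reacting atoms make up a ring of six atoms at the transition state, which has the exo shape.

The forecaster reasoned that the two carbonyl groups pull electron density out of the reacting double bond of the quinone, and that the chlorine adds to this pull, so that the climb should stay moderate. It reasoned that the fluorine would neither help nor hamper the diene strongly. The exo shape was expected to add somewhat to the climb. For the reaction energy the forecaster argued that trading pi bonds for sigma bonds should release much energy, and that the quaternary chlorinated carbon, which it mistakenly placed next to the fluorinated centre (C3 lies between them), would trim this release.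

A convention comes before any energy: barriers are counted from the separated molecules; unless something else is named they are given in electronic energy, in the gas phase, at ωB97M-V/def2-TZVP//B3LYP-D3(BJ)/def2-SVP. For the saddle point the calculation gives a barrier of 18.6 kcal/mol in electronic energy above the separated molecules at ωB97M-V/def2-TZVP//B3LYP-D3(BJ)/def2-SVP in the gas phase. The blind forecast of 17.0 kcal/mol for the barrier in electronic energy above the separated molecules at ωB97M-V/def2-TZVP//B3LYP-D3(BJ)/def2-SVP in the gas phase came out 1.6 kcal/mol too low, which counts as a hit. On the energy of the whole step, the blind forecast of -34.0 kcal/mol for the reaction energy in electronic energy between the separate, relaxed molecules of the two sides at ωB97M-V/def2-TZVP//B3LYP-D3(BJ)/def2-SVP in the gas phase came out 10.3 kcal/mol too high.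

The same saddle point can be quoted in other kinds of energy. With zero-point energy it stands at a barrier of 20.1 kcal/mol in electronic energy with zero-point energy above the separated molecules at ωB97M-V/def2-TZVP//B3LYP-D3(BJ)/def2-SVP in the gas phase. The enthalpy version is a barrier of 19.3 kcal/mol in enthalpy above the separated molecules at ωB97M-V/def2-TZVP//B3LYP-D3(BJ)/def2-SVP in the gas phase. The free energy of activation is the free energy of the transition state minus that of the chosen starting point. In the harmonic treatment one obtains a barrier of 33.7 kcal/mol in free energy (harmonic, 1 atm) above the separated molecules at ωB97M-V/def2-TZVP//B3LYP-D3(BJ)/def2-SVP in the gas phase. Treating the low modes after Grimme yields a barrier of 34.2 kcal/mol in free energy (low modes after Grimme, 1 atm) above the separated molecules at ωB97M-V/def2-TZVP//B3LYP-D3(BJ)/def2-SVP in the gas phase. Changing the standard state of that last quantity leads to a barrier of 32.3 kcal/mol in free energy (low modes after Grimme, 1 M) above the separated molecules at ωB97M-V/def2-TZVP//B3LYP-D3(BJ)/def2-SVP in the gas phase.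

What remains is the starting point of the count. The two partners can form a complex ahead of the saddle point, and from there the optimised structures give a barrier of 20.8 kcal/mol in electronic energy above the complex of the two partners at ωB97M-V/def2-TZVP//B3LYP-D3(BJ)/def2-SVP in the gas phase. The free energy from that same zero is a barrier of 25.2 kcal/mol in free energy (harmonic, 1 atm) above the complex of the two partners at ωB97M-V/def2-TZVP//B3LYP-D3(BJ)/def2-SVP in the gas phase.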